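`CO[C:4]1=[C:3](C2CC2)[C@@H:2]2CC[C@H:8]1[C:1]2=[O:5]`

Look at the left-hand structure and ask what sits around the reacting atoms. C1 is a ketone carbon, double-bonded to O5, and it forms a one-carbon bridge between C2 and C8, two ring carbons that each carry one hydrogen. The cyclopropyl group sits on C3, next to C2, and the methoxy group sits on C4, next to C8. Here is the step as drawn: `CO[C:4]1=[C:3](C2CC2)[C@@H:2]2CC[C@H:8]1[C:1]2=[O:5]>>CO[C:4]1=[CH:8]CC[CH:2]=[C:3]1C1CC1.[C-:1]#[O+:5]`.

As drawn, from left to right, this step is a cheletropic loss of carbon monoxide from a cyclic ketone to a diene.

What is each molecule? On the left you have a single bridged bicyclic ketone. On the right you have two molecules: a six-membered carbocycle with two ring double bonds, and carbon monoxide, made up of C1 and O5. Which bonds are gone? C2-C1 breaks and C8-C1 breaks, and those two are the only sigma bonds lost. What is new on the product side? You find no bond between atoms that were unbonded on the left. You find new double bonds instead: C2-C3 rises to a double bond, and C4-C8 rises to a double bond. C3-C4 drops to a single bond. C1-O5 rises to a triple bond. Where do the two groups end up? The cyclopropyl group and the methoxy group stand on the two inner carbons of the diene, with C2 and C8 as its end carbons.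

The class is one in which one molecule becomes two; both reaction energies are differences between the separate, relaxed molecules of the two sides, product side less reactant side; the level is B3LYP-D3(BJ)/def2-SVP in the gas phase, for geometries and harmonic frequencies too. For this step the calculation gives a reaction energy of 9.3 kcal/mol in electronic energy and of 5.5 kcal/mol with zero-point energy: its correction is -3.8 kcal/mol. Zero-point energy is what vibrations hold even at absolute zero; where one molecule splits, some of its vibrations turn into translation and rotation of the two parts, which takes from the product side's zero-point energy. For the 8,144 computed steps of whatever class in which one molecule becomes two, the largest with 24 non-hydrogen atoms, around a median of -3.8 kcal/mol, four in five of the corrections lie from -5.0 kcal/mol to -2.4 kcal/mol; so a step of no known class is estimated by its electronic reaction energy less 3.8 kcal/mol, with 1.4 kcal/mol as the margin. Among 454 counted steps of this class the median correction is -4.1 kcal/mol; -4.3 kcal/mol to -3.8 kcal/mol holds four in five; this step's own correction lies at the upper end of that range. The finer rule puts the reaction energy with zero-point energy of a further step of the class at its electronic reaction energy less 4.1 kcal/mol, margin 0.3 kcal/mol, that range's farthest reach from its median; what the margin covers is the correction's spread, not the error of a reaction energy. On this step the rule by the count of molecules gives 5.5 kcal/mol, which is the computed value to the tenth. The class's rule on this step: 9.3 kcal/mol less 4.1 kcal/mol gives 5.2 kcal/mol, 0.3 kcal/mol from the computed 5.5 kcal/mol, inside the class's margin of 0.3 kcal/mol; of the two the rule by the count of molecules lands nearer.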